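Two bonds have to be made in this step, `CO/[CH:5]=[CH:3]/[CH:1]=[CH:7]/CCC/[CH:4]=[CH:9]/Cl>>CO[C@@H:5]1[CH:3]=[CH:1][C@@H:7]2CCC[C@H:4]2[C@@H:9]1Cl`: C5-C9 forms and C7-C4 forms. No bond is broken outright. C5-C3 drops to a single bond, C1-C7 drops to a single bond, C9-C4 drops to a single bond, and C3-C1 rises to a double bond.

As drawn, from left to right, this step is an intramolecular Diels-Alder reaction.

What do the drawn structures hold? The methoxy group stands on C5 and the chlorine on C9, and three methylene carbons link C7 to C4 in the open chain. In the product, C5, C3, C1, C7, C4 and C9 make a six-membered ring, and C7, C4 and the three methylene carbons make a five-membered ring.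

Where do the geometries come from? The saddle point and the minima on both sides were optimised at B3LYP-D3(BJ)/def2-SVP, and at the saddle point the ring fusion is trans. Every other level here is a single point on those structures.

What, then, does each of the other levels do to the barrier of this saddle point? What follows is electronic energy at B3LYP-D3(BJ)/def2-SVP in the gas phase, with each barrier counted from the reactant at its lowest located minimum, wherever nothing else is named.

One level differs from the geometry's own in its functional part and keeps the basis set. Set against B3LYP-D3(BJ)/def2-SVP, B3LYP/def2-SVP//B3LYP-D3(BJ)/def2-SVP raises the barrier, counted from the reactant at its lowest located minimum, by 8.4 kcal/mol; both barriers are in electronic energy in the gas phase.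

The next level differs in the basis set alone. Set against B3LYP-D3(BJ)/def2-SVP, B3LYP-D3(BJ)/6-31G(d)//B3LYP-D3(BJ)/def2-SVP moves the barrier, counted from the reactant at its lowest located minimum, by 0.5 kcal/mol: the two values count as about the same; both barriers are in electronic energy in the gas phase.

The remaining level has another functional and another basis set. Set against B3LYP-D3(BJ)/def2-SVP, ωB97X-D/def2-TZVP//B3LYP-D3(BJ)/def2-SVP raises the barrier, counted from the reactant at its lowest located minimum, by 7.6 kcal/mol; both barriers are in electronic energy in the gas phase.

How high is the barrier itself at each level? The starting point of those shifts is a barrier that comes to 26.0 kcal/mol above the reactant at its lowest located minimum, in electronic energy at B3LYP-D3(BJ)/def2-SVP in the gas phase. With the basis set kept, the calculation arrives at a barrier that comes to 34.4 kcal/mol above the reactant at its lowest located minimum, in electronic energy at B3LYP/def2-SVP//B3LYP-D3(BJ)/def2-SVP in the gas phase. With the basis set exchanged, it arrives at a barrier that comes to 26.5 kcal/mol above the reactant at its lowest located minimum, in electronic energy at B3LYP-D3(BJ)/6-31G(d)//B3LYP-D3(BJ)/def2-SVP in the gas phase. The remaining level carries a barrier that comes to 33.6 kcal/mol above the reactant at its lowest located minimum, in electronic energy at ωB97X-D/def2-TZVP//B3LYP-D3(BJ)/def2-SVP in the gas phase.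

Now the reaction energies, on the same structures and in the same order. The geometry's own level gives a -26.9 kcal/mol reaction energy between the reactant and the product, each at its lowest located minimum, in electronic energy at B3LYP-D3(BJ)/def2-SVP in the gas phase. Next stands a -19.8 kcal/mol reaction energy between the reactant and the product, each at its lowest located minimum, in electronic energy at B3LYP/def2-SVP//B3LYP-D3(BJ)/def2-SVP in the gas phase. Then comes a -26.8 kcal/mol reaction energy between the reactant and the product, each at its lowest located minimum, in electronic energy at B3LYP-D3(BJ)/6-31G(d)//B3LYP-D3(BJ)/def2-SVP in the gas phase. The series closes with a -27.9 kcal/mol reaction energy between the reactant and the product, each at its lowest located minimum, in electronic energy at ωB97X-D/def2-TZVP//B3LYP-D3(BJ)/def2-SVP in the gas phase.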